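Which way round does this ylide add to the bromine-bearing alkyne, and how high is each way?

Let us begin with what the drawings show. The ylide is `C/[N+:9]([CH2-:1])=[CH:3]/c1ccccc1`. Its nitrogen N9 carries a methyl group and stands between two carbons. C1 is an unsubstituted methylene end, drawn with a negative charge, and C3 carries a hydrogen and a phenyl group. N9 is drawn with a positive charge and a double bond to C3. The alkyne is `Br[C:5]#[CH:7]`. Its carbon C5 bears the bromine, and its carbon C7 bears a hydrogen.

Each end of the ylide must find one end of the alkyne, and there are two ways to pair them. On the substituted carbon at substituted carbon path, drawn as `C/[N+:9]([CH2-:1])=[CH:3]/c1ccccc1.Br[C:5]#[CH:7]>>C[N:9]1[CH2:1][CH:7]=[C:5](Br)[C@@H:3]1c1ccccc1`, C3-C5 and C1-C7 form. The product is `CN1CC=C(Br)[C@@H]1c1ccccc1`, with the phenyl group and the bromine on neighbouring ring carbons. On the substituted carbon at unsubstituted carbon path, drawn as `C/[N+:9]([CH2-:1])=[CH:3]/c1ccccc1.Br[C:5]#[CH:7]>>C[N:9]1[CH2:1][C:5](Br)=[CH:7][C@@H:3]1c1ccccc1`, C3-C7 and C1-C5 form. That product is `C[N:9]1[CH2:1][C:5](Br)=[CH:7][C@@H:3]1c1ccccc1`, where the bromine-bearing C5 is bonded to C1. Each product is a five-membered ring holding N9, C1, C3, C5 and C7, and in each of them C3-N9 drops to a single bond and C5-C7 drops from a triple to a double bond.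

Now for what one would expect from the structures. The forecaster reasoned that the phenyl group would share the negative charge into its ring. That should leave the methylene end C1 with the greater nucleophilic drive. The forecaster thought that bromine would shield C5 somewhat and that C7 would be the better acceptor site. A contact between C1 and C7 should then be the electronic choice, and that pairing would put C3 on C5. The forecaster judged that phenyl and bromine on neighbouring carbons would be too small an obstacle to override that match. The forecaster expected that the substituted carbon at substituted carbon path would have the lower barrier.

Now to the calculation: here the level is ωB97M-V/def2-TZVP//B3LYP-D3(BJ)/def2-SVP in the gas phase, energies are told in electronic energy and a barrier is measured from the separated molecules, save where something else is named. On the barriers themselves, the blind forecast that the substituted carbon at substituted carbon path would have the lower barrier does not hold: the barrier in electronic energy above the separated molecules at ωB97M-V/def2-TZVP//B3LYP-D3(BJ)/def2-SVP in the gas phase on the substituted carbon at substituted carbon path, 0.5 kcal/mol, and that on the substituted carbon at unsubstituted carbon path, 0.3 kcal/mol, are about the same. Side by side, the barrier in electronic energy above the separated molecules at ωB97M-V/def2-TZVP//B3LYP-D3(BJ)/def2-SVP in the gas phase of the substituted carbon at unsubstituted carbon path and that of the substituted carbon at substituted carbon path lie 0.2 kcal/mol apart, which counts as about the same. The substituted carbon at unsubstituted carbon path and the substituted carbon at substituted carbon path lie too close to name a winner.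

What remains is to walk to each saddle point and look at its atoms. At each transition state the reacting atoms form a ring of five atoms. Before the atoms, a word on charges and bonds: the bond orders are of Wiberg's kind, in the IAO basis and the charges are IAO charges, at B3LYP-D3(BJ)/def2-SVP.

Take the path that joins C3 to C5, where C1-C7 at the transition state of the substituted carbon at substituted carbon path, 2.52 Å, is shorter than C3-C5, 2.59 Å. On bond progress, C1-C7 and C3-C5 are about equally far along at the transition state of the substituted carbon at substituted carbon path. For the path that joins C3 to C7, C3-C7 at the transition state of the substituted carbon at unsubstituted carbon path, 2.63 Å, is longer than C1-C5, 2.46 Å. And on its bond progress, C1-C5 and C3-C7 are about equally far along at the transition state of the substituted carbon at unsubstituted carbon path. Placing both saddle points along their paths, the transition state is early in both paths.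

For the two ylide ends, the two paths are about the same in the charge on C3 and the charge on C1, all at the transition state. On the alkyne side, the calculation has C5 with a charge of -0.21 e at the transition state of the substituted carbon at substituted carbon path and C7 with a charge of -0.25 e. Its rival shows C7 with a charge of -0.25 e at the transition state of the substituted carbon at unsubstituted carbon path and C5 with a charge of -0.20 e.

Last come the finished rings, where the reaction energy in electronic energy between the separate, relaxed molecules of the two sides at ωB97M-V/def2-TZVP//B3LYP-D3(BJ)/def2-SVP in the gas phase on the substituted carbon at substituted carbon path, -93.0 kcal/mol, and that on the substituted carbon at unsubstituted carbon path, -92.9 kcal/mol, are about the same. One further pair of barriers is left to read: the barrier in electronic energy above the separated molecules at B3LYP-D3(BJ)/def2-SVP in the gas phase on the substituted carbon at substituted carbon path, -1.9 kcal/mol, and that on the substituted carbon at unsubstituted carbon path, -1.7 kcal/mol, are about the same.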